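The ring in which the bonds change has six atoms at the saddle point, and the reaction as drawn holds them all: `CS[c:6]1o[cH:2][cH:9][cH:4]1.C1COC([CH:1]=[O:8])O1>>CS[C@:6]12O[C@H:2]([CH:9]=[CH:4]1)[O:8][C@H:1]2C1OCCO1`. C6, C4, C9 and C2 belong to the diene, while C1 and O8 belong to the aldehyde group of its partner.

As drawn, from left to right, this step is a hetero-Diels-Alder reaction of a diene with a heterodienophile.

What must change in this ring? C6-C1 forms and C2-O8 forms, and these are the two new bonds of `CS[C@:6]12[CH:4]=[CH:9][C@H:2]([O:8][C@H:1]1C1OCCO1)O2`. C1-O8 drops to a single bond. C6-C4 and C9-C2 each drop to a single bond as well, and C4-C9 rises to a double bond. The saddle point has the exo shape. It and the minima on both sides were optimised at B3LYP-D3(BJ)/def2-SVP, and every other level is a single point on those geometries.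

How high is the barrier at the geometry's own level? What follows is electronic energy at B3LYP-D3(BJ)/def2-SVP in the gas phase, with each barrier counted from the separated molecules, wherever nothing else is named. For this saddle point the calculation finds a barrier of 18.4 kcal/mol in electronic energy above the separated molecules at B3LYP-D3(BJ)/def2-SVP in the gas phase.

What do the other levels give for the same saddle point? Taking the names in turn, the first single point has a barrier of 20.8 kcal/mol in electronic energy above the separated molecules at M06-2X/6-311+G(d,p)//B3LYP-D3(BJ)/def2-SVP in the gas phase. The next name brings a barrier of 22.1 kcal/mol in electronic energy above the separated molecules at ωB97M-V/def2-TZVP//B3LYP-D3(BJ)/def2-SVP in the gas phase. Three levels remain, with one name and three basis sets. Here the saddle point stands at a barrier of 20.6 kcal/mol in electronic energy above the separated molecules at ωB97X-D/def2-SVP//B3LYP-D3(BJ)/def2-SVP in the gas phase, then a barrier of 23.6 kcal/mol in electronic energy above the separated molecules at ωB97X-D/6-311+G(d,p)//B3LYP-D3(BJ)/def2-SVP in the gas phase, and then a barrier of 26.2 kcal/mol in electronic energy above the separated molecules at ωB97X-D/def2-TZVP//B3LYP-D3(BJ)/def2-SVP in the gas phase.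

What of the balance between the separated reactants and `CS[C@]12C=C[C@H](O[C@H]1C1OCCO1)O2`? The geometry's own level has a reaction energy that comes to 1.1 kcal/mol in electronic energy between the separate, relaxed molecules of the two sides at B3LYP-D3(BJ)/def2-SVP in the gas phase. The next two names give a reaction energy that comes to -2.0 kcal/mol in electronic energy between the separate, relaxed molecules of the two sides at M06-2X/6-311+G(d,p)//B3LYP-D3(BJ)/def2-SVP in the gas phase and a reaction energy that comes to -1.3 kcal/mol in electronic energy between the separate, relaxed molecules of the two sides at ωB97M-V/def2-TZVP//B3LYP-D3(BJ)/def2-SVP in the gas phase. For the three remaining levels, the calculation has a reaction energy that comes to -2.6 kcal/mol in electronic energy between the separate, relaxed molecules of the two sides at ωB97X-D/def2-SVP//B3LYP-D3(BJ)/def2-SVP in the gas phase, then a reaction energy that comes to 1.4 kcal/mol in electronic energy between the separate, relaxed molecules of the two sides at ωB97X-D/6-311+G(d,p)//B3LYP-D3(BJ)/def2-SVP in the gas phase, and then a reaction energy that comes to 3.9 kcal/mol in electronic energy between the separate, relaxed molecules of the two sides at ωB97X-D/def2-TZVP//B3LYP-D3(BJ)/def2-SVP in the gas phase.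

How large is the shift in the barrier at each level, set against the geometry's own? The names come in the same order as before. For the first, from B3LYP-D3(BJ)/def2-SVP to M06-2X/6-311+G(d,p)//B3LYP-D3(BJ)/def2-SVP the barrier, counted from the separated molecules, rises by 2.4 kcal/mol; both barriers are in electronic energy in the gas phase. For the second, from B3LYP-D3(BJ)/def2-SVP to ωB97M-V/def2-TZVP//B3LYP-D3(BJ)/def2-SVP the barrier, counted from the separated molecules, rises by 3.7 kcal/mol; both barriers are in electronic energy in the gas phase. Then come the three basis sets under one name. With the first of them, from B3LYP-D3(BJ)/def2-SVP to ωB97X-D/def2-SVP//B3LYP-D3(BJ)/def2-SVP the barrier, counted from the separated molecules, rises by 2.2 kcal/mol; both barriers are in electronic energy in the gas phase. With the second, from B3LYP-D3(BJ)/def2-SVP to ωB97X-D/6-311+G(d,p)//B3LYP-D3(BJ)/def2-SVP the barrier, counted from the separated molecules, rises by 5.2 kcal/mol; both barriers are in electronic energy in the gas phase. With the third, from B3LYP-D3(BJ)/def2-SVP to ωB97X-D/def2-TZVP//B3LYP-D3(BJ)/def2-SVP the barrier, counted from the separated molecules, rises by 7.8 kcal/mol; both barriers are in electronic energy in the gas phase.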